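`C[C:7](=[O:9])[CH:2]=[C:10]=[O:8].C1CC1[CH:1]=[O:3]`

Notes to self on one swap, starting from the drawings. The group that varies sits on C7: a methyl group in one member, an isopropoxy group, attached through its oxygen, in the other. C7 also carries the carbonyl oxygen O9 and is bonded to C2, and C2 to C10, which ends in O8. The partner is the same in both, the aldehyde `[O:3]=[CH:1]C1CC1`, with a cyclopropyl group on C1 and the carbonyl oxygen O3. The methyl member as drawn: `C[C:7](=[O:9])[CH:2]=[C:10]=[O:8].C1CC1[CH:1]=[O:3]>>C[C:7]1=[CH:2][C:10](=[O:8])[O:3][C@H:1](C2CC2)[O:9]1`. The isopropoxy member as drawn: `CC(C)O[C:7](=[O:9])[CH:2]=[C:10]=[O:8].C1CC1[CH:1]=[O:3]>>CC(C)O[C:7]1=[CH:2][C:10](=[O:8])[O:3][C@@H:1](C2CC2)[O:9]1`.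

Two bonds form, O9-C1 and C10-O3. The product ring has six atoms, two of them oxygen. C7-C2 rises to a double bond, and O9-C7, C2-C10 and C1-O3 each drop to a single bond. C7 forms no new bond to the partner, but O9 beside it does. The change therefore sits on an atom next to one that gains a bond.

What does the swap do to the barrier? Does anything move at O9, and what about C10-O3 at the other end? One convention for the energies: here the level is ωB97M-V/def2-TZVP//B3LYP-D3(BJ)/def2-SVP in the gas phase, energies are told in electronic energy and a barrier is measured from the separated molecules, save where something else is named. For this swap, going from the methyl member to the isopropoxy member raises the barrier in electronic energy above the separated molecules at ωB97M-V/def2-TZVP//B3LYP-D3(BJ)/def2-SVP in the gas phase by 1.5 kcal/mol, from 3.0 kcal/mol to 4.5 kcal/mol.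

Now the transition states, bond by bond. Bond orders are Wiberg bond orders in the IAO basis, at B3LYP-D3(BJ)/def2-SVP. O9 sits on C7. The next bond to ask about is O9-C1: how long is it in each member, and how far has it come? O9-C1 at the transition state of the methyl member, 2.34 Å, is longer than that bond at the transition state of the isopropoxy member, 2.20 Å, and the share of its change in bond order that O9-C1 has made at the transition state of the methyl member, 10%, is smaller than that at the transition state of the isopropoxy member, 18%. C10 stands two bonds from C7. The same two questions go to C10-O3. C10-O3 at the transition state of the methyl member, 1.99 Å, is longer than that bond at the transition state of the isopropoxy member, 1.80 Å, and the share of its change in bond order that C10-O3 has made at the transition state of the isopropoxy member, 44%, is larger than that at the transition state of the methyl member, 27%.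

How do the two new bonds compare inside each member? For the methyl member, C10-O3 at the transition state of the methyl member, 1.99 Å, is shorter than O9-C1, 2.34 Å. For the isopropoxy member, C10-O3 at the transition state of the isopropoxy member, 1.80 Å, is shorter than O9-C1, 2.20 Å, and C10-O3 is further along than O9-C1 at the transition state of the isopropoxy member. Along the path, the transition state is early in both members.

For the geometry step's own energies, the barrier in electronic energy above the separated molecules at B3LYP-D3(BJ)/def2-SVP in the gas phase for the isopropoxy member, 0.1 kcal/mol, is higher than that for the methyl member, -2.2 kcal/mol. Where does each step end? The reaction energy in electronic energy between the separate, relaxed molecules of the two sides at ωB97M-V/def2-TZVP//B3LYP-D3(BJ)/def2-SVP in the gas phase for the methyl member, -30.0 kcal/mol, is lower than that for the isopropoxy member, -17.1 kcal/mol.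

Does the C10-O3 distance at the transition state go along with the barrier in this pair?

In this pair the lower barrier in electronic energy above the separated molecules at ωB97M-V/def2-TZVP//B3LYP-D3(BJ)/def2-SVP in the gas phase goes with the longer C10-O3 distance at the transition state.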